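`C[N:9](C)[CH:4](C)[CH3:3].N[CH:2]=[O:8]`

Notes to self on the amine plus formamide step. The forecaster's first thought on seeing the structures was that this should be a six-centre group transfer done in a single pass. The forecaster reasoned that every group involved should work against an easy passage. It reasoned that the amino group next to the carbonyl should make C2 a poor place to attack, so N9 would have to push hard to begin bonding there. The forecaster thought that C4-N9 would be a strong bond with nothing to help its cleavage, and that C3-H3 would be an ordinary alkyl bond to hydrogen with no help either. From all this the forecaster expected a high barrier. On the product side, the forecaster judged that a carbon carrying both an amino and a hydroxyl group would not be especially stable, so the step should cost energy overall. The forecaster concluded that an energy-costing, heavily rearranging step should have a late transition state. It pictured C4-N9 as already long there, and it expected H3 to sit close to O8.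

Now what the drawn structures say, so I can find the atoms again. The whole step is `C[N:9](C)[CH:4](C)[CH3:3].N[CH:2]=[O:8]>>C[CH:4]=[CH2:3].C[N:9](C)[CH:2](N)[OH:8]`. For names, partner A is `N[CH:2]=[O:8]`, which bears C2 and O8, and partner B is `C[CH:4]([CH3:3])[N:9](C)C`, which bears C3, C4, H3 and N9. Going round the reacting atoms: N9 bonds to C2, so N9-C2 forms. O8 picks up the hydrogen, so H3-O8 forms, and C3-H3 breaks. C4-N9 breaks, which releases `[CH2:3]=[CH:4]C`. The other product is `C[N:9](C)[CH:2](N)[OH:8]`, where C2 carries the dimethylamino group, the amino group and the hydroxyl group. The reacting atoms H3, O8, C2, N9, C4 and C3 close a ring of six atoms at the transition state.

Geometry next, starting with the amine's own bond to nitrogen. The optimised structures have a C4-N9 distance of 1.47 Å at the reactant end of the path. At the saddle point the same pair shows a C4-N9 distance of 1.87 Å at the transition state. On this length, the forecast of 2.15 Å for C4-N9 was 0.28 Å too long.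

Then the hydrogen in flight. On the carbon side I note a C3-H3 distance of 1.10 Å at the reactant end of the path, against a C3-H3 distance of 1.45 Å at the transition state. On the oxygen side the saddle point has an H3-O8 distance of 1.18 Å, against an H3-O8 distance of 0.97 Å at the product end of the path. The blind forecast of 1.30 Å for H3-O8 at the transition state was 0.12 Å too long, which counts as a hit.

The remaining new bond is the one from nitrogen to the carbonyl carbon. The calculation finds an N9-C2 distance of 1.63 Å, against an N9-C2 distance of 1.48 Å at the product end of the path.

How far along is each bond? A convention to fix before reading anything: the charges are IAO charges and the bond orders are of Wiberg's kind, in the IAO basis, at B3LYP-D3(BJ)/def2-SVP. For the two bonds at nitrogen, N9-C2 has covered 76% of the way to its product bond order at the transition state, and C4-N9 has covered 43% of the way to its product bond order. For the two bonds at the hydrogen, H3-O8 has covered 57% of the way to its product bond order, and C3-H3 has covered 59% of the way to its product bond order. As one figure for the ring, the four forming and breaking bonds have made 59% of their change in bond order on average. Where the saddle point sits on the path: the blind forecast that the transition state would be late does not hold: the saddle point is central.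

Sequence along the path is a separate question. Here the path has a single stage, and along the path C3-H3 and H3-O8 change together. I also want a synchronicity of 0.90 at the transition state in these notes.

Charge flow between the molecules: partner B has given up 0.23 e of charge at the transition state. Atom by atom, C3 is the one I want to keep, with -0.39 e on C3 at the reactant end of the path and -0.55 e on C3 at the transition state.

Last, the energies. Convention for these: what follows is electronic energy at M06-2X/def2-TZVP on geometries from B3LYP-D3(BJ)/def2-SVP in the gas phase wherever nothing else is named, with each barrier counted from the complex of the two partners. Between the ends, the step comes with a 21.0 kcal/mol reaction energy in electronic energy between the minima at the two ends of the path at M06-2X/def2-TZVP//B3LYP-D3(BJ)/def2-SVP in the gas phase. A breakdown of the climb exists from the separated molecules: the 33.5 kcal/mol of electronic energy to distort partner A, the 56.7 kcal/mol of electronic energy to distort partner B and the electronic interaction energy of -37.8 kcal/mol between them add up to the barrier of 52.4 kcal/mol in electronic energy above the separated molecules at B3LYP-D3(BJ)/def2-SVP in the gas phase. The number to remember is a barrier in electronic energy above the complex of the two partners at M06-2X/def2-TZVP//B3LYP-D3(BJ)/def2-SVP in the gas phase that comes to 58.3 kcal/mol. Against that value, the blind forecast of 56.0 kcal/mol for the barrier in electronic energy above the complex of the two partners at M06-2X/def2-TZVP//B3LYP-D3(BJ)/def2-SVP in the gas phase was 2.3 kcal/mol too low.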